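Let us begin with what the forecaster could see: the structures, the bonds that change, the level, the medium and the question asked. It could see no number of the calculation. We put the step on the board: `c12c([c:3](cc(n2)CN2CCC(CC2)C[C@@H]2C(=O)c3c(cc(c(c3)OC)OC)C2)[Cl:1])cccc1.[O-:2][c:7]1ccccc1>>[C@@H]1(Cc2c(C1=O)cc(c(OC)c2)OC)CC1CCN(CC1)Cc1nc2ccccc2[c:3]([O:2][c:7]2ccccc2)c1.[Cl-:1]`. What happens here is an attack by an anion on a halogen-bearing aromatic carbon. In the substrate C3 bears Cl1, and in the product C3 bears O2, which sits on C7 of the phenyl ring. The formal negative charge stands on O2 in the phenoxide and on chlorine in the chloride. C3-O2 forms and C3-Cl1 breaks.

Now let us take the forecaster's reasoning slowly. The forecaster reasoned that the ring nitrogen would take up the negative charge of the attack, and that the fused benzene ring would spread it further. It judged this activation to be moderate since the ring had no nitro group or similar strong acceptor. It thought phenoxide a fairly weak nucleophile. The forecaster assumed that ion and dipole would be held together by considerable binding energy in the gas phase, and that this binding would be lost once charge moved into the ring and disturbed the pyridine ring. The forecaster concluded that this loss of binding would fix the height of the barrier. The forecaster reasoned that a weak nucleophile must commit strongly before chloride departs, so C3-O2 should be well developed at the transition state and longer than the finished ether bond. It also expected C3-Cl1 to be stretched beyond its length in the substrate.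

We turn to the calculation, one item at a time. OrbMol v2 (a neural network potential) produced the geometries and energies. Before we write any height on the board, barriers start from the partners' complex, as gas-phase electronic energy. For the height of this step the calculation gives a barrier of 14.3 kcal/mol. The blind guess of 19.0 kcal/mol for the barrier turned out 4.7 kcal/mol too high. The step as a whole carries a -12.4 kcal/mol reaction energy, between the two end minima, the products staying together as one complex. A single conformer and arrangement of the partners was followed, and a lower one is not ruled out.

Next we draw the saddle point itself. GFN2-xTB gave both the charges and the Wiberg bond orders. On the board we write a bond order of 0.45 for C3-O2 at the transition state, a bond order of 0.89 for C3-Cl1 and a bond order of 1.19 for C7-O2. The substrate has taken up electron density at the transition state, and the phenoxide has given up electron density at the saddle point.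

That leaves the two lengths. For the bond to the oxygen of the phenoxide, the optimised structures have C3-O2 of length 1.37 Å at the product end of the path and C3-O2 at 1.81 Å at the transition state. The forecast of 1.80 Å for C3-O2 ended up 0.01 Å too short. For the bond to chlorine, we write down C3-Cl1 at 1.73 Å at the reactant end and C3-Cl1 at 1.79 Å at the saddle point. The forecast of 2.10 Å for C3-Cl1 came out 0.31 Å too long. The potential stands in for ωB97M-V with def2-TZVPD. To match DFT on steps of this kind, the energy of the saddle point was lowered by three tenths of a kcal/mol.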